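`C[Si:1](C)(C)[C:4](c1ccc(F)cc1)=[O:2]`

The bonds to be broken and made are Si1-C4 and Si1-O2, in this reaction as drawn: `C[Si:1](C)(C)[C:4](c1ccc(F)cc1)=[O:2]>>C[Si:1](C)(C)[O:2][C:4]c1ccc(F)cc1`. As drawn, from left to right, this step is a 1,2-shift of silicon from carbon to oxygen in an acylsilane.

What is the starting molecule? C4 is a carbonyl carbon with three neighbours: O2, joined to it by a double bond; Si1; and one carbon of a benzene ring. That ring bears a fluorine atom para to C4. Si1 carries three methyl groups as well as C4, which makes four single bonds at silicon. O2 has C4 as its sole neighbour. No atom in the molecule bears a formal charge.

Which atoms take part in the change? There are three, and they form a short chain: Si1 is bonded to C4, and C4 is bonded to O2. Si1 and O2 share C4 as a common neighbour and have no bond between them. The three methyl groups, the benzene ring and its fluorine are attached in the same way on both sides of the arrow.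

What happens to the bonds among these three atoms? Si1-C4 breaks. Si1-O2 forms, as a new bond between two atoms that had none. C4-O2 drops to a single bond.

What is new in the product? O2 now bears two single bonds, to Si1 and to C4, and this makes it the oxygen of a silyl ether linkage. Si1 has its three methyl groups and O2 as its four neighbours. C4 now bears two neighbours, O2 and the ring carbon, and no hydrogen: it is a carbene carbon, drawn without a formal charge.

Counted from the reactant at its lowest located minimum; in this class one molecule passes through the saddle point; all at B3LYP-D3(BJ)/def2-SVP in the gas phase, the geometries and harmonic frequencies too.

Vibrations keep half a quantum each even at absolute zero: the zero-point energy; its change on the way to the saddle point goes into the barrier.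

In electronic energy 34.9 kcal/mol, with zero-point energy 33.9 kcal/mol: this reaction's correction comes to -1.0 kcal/mol.

81 reactions of the class are counted: their median correction is -0.7 kcal/mol, and four of five run from -1.1 kcal/mol to -0.4 kcal/mol.

A margin of 0.4 kcal/mol around the electronic barrier less 0.7 kcal/mol took in at least four in five of these reactions: keep it for a further reaction.

Here: 34.9 kcal/mol less 0.7 kcal/mol leaves 34.2 kcal/mol, against 33.9 kcal/mol computed: 0.3 kcal/mol apart, inside the margin.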